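How many ways can this furan add across this aldehyde, and how high is the barrier on each way?

Let us begin with the drawings and read them slowly. The furan is `CO[c:3]1[cH:5][cH:2]o[cH:9]1` and the aldehyde is `Fc1cc(F)cc(C[CH:8]=[O:6])c1`. In the furan, the methoxy group sits on C3, and the ring neighbour C5 carries a hydrogen. C2 and C9 are the two carbons bonded to the ring oxygen: C9 stands next to the methoxy-bearing C3, and C2 stands next to C5. In the aldehyde, C8 carries a hydrogen, the double bond to O6 and a methylene group, and that methylene group leads on to the difluorophenyl ring.

Now look at what has to join. The furan offers its two ends, C2 and C9, and the aldehyde offers the two ends of its double bond, C8 and O6. These can pair up in two senses. The meta paths form C9-C8 and C2-O6. One of them, drawn out, is `CO[c:3]1[cH:5][cH:2]o[cH:9]1.Fc1cc(F)cc(C[CH:8]=[O:6])c1>>CO[C:3]1=[CH:5][C@@H:2]2O[C@H:9]1[C@H:8](Cc1cc(F)cc(F)c1)[O:6]2`. The para paths form C2-C8 and C9-O6. One of them, drawn out, is `CO[c:3]1[cH:5][cH:2]o[cH:9]1.Fc1cc(F)cc(C[CH:8]=[O:6])c1>>CO[C:3]1=[CH:5][C@@H:2]2O[C@H:9]1[O:6][C@@H:8]2Cc1cc(F)cc(F)c1`. In either sense, C3-C5 rises to a double bond and C8-O6 drops to a single bond. Each pairing comes in an endo and an exo form, which gives four paths from the same two molecules, and at each transition state the reacting atoms form a ring of six atoms.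

That leaves two open questions. What do the new bonds look like at each transition state? And how high is each barrier?

For the bonds we need a measure: the bond orders are of Wiberg's kind, in the IAO basis, at B3LYP-D3(BJ)/def2-SVP. Take the meta pairing, where the calculation shows lengths of 1.80 Å for C9-C8 and 2.11 Å for C2-O6 at the transition state of the endo meta path. In bond order, C9-C8 stands at 68% of its change in bond order, and C2-O6 stands at 35% of its change in bond order. Its exo counterpart has lengths of 1.80 Å for C9-C8 and 2.12 Å for C2-O6 at the transition state of the exo meta path. In bond order, C9-C8 stands at 69% of its change in bond order, and C2-O6 stands at 35% of its change in bond order. Turning to the para pairing, the optimised structure shows lengths of 1.83 Å for C2-C8 and 2.06 Å for C9-O6 at the transition state of the exo para path. In bond order, C2-C8 stands at 66% of its change in bond order, and C9-O6 stands at 38% of its change in bond order. Its endo counterpart has lengths of 1.83 Å for C2-C8 and 2.04 Å for C9-O6 at the transition state of the endo para path. In bond order, C2-C8 stands at 67% of its change in bond order, and C9-O6 stands at 38% of its change in bond order.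

Now for the energies. Unless something else is named, an energy here is an electronic energy at ωB97M-V/def2-TZVP on geometries from B3LYP-D3(BJ)/def2-SVP in the gas phase and a barrier is counted from the separated molecules. All four paths can then be set side by side: in rising order of the barrier in electronic energy above the separated molecules at ωB97M-V/def2-TZVP//B3LYP-D3(BJ)/def2-SVP in the gas phase: the endo meta path, 15.9 kcal/mol; the exo meta path, 17.4 kcal/mol; the endo para path, 21.8 kcal/mol; the exo para path, 23.2 kcal/mol.

Take the two forms of the meta pairing, where the calculation finds that the barrier in electronic energy above the separated molecules at ωB97M-V/def2-TZVP//B3LYP-D3(BJ)/def2-SVP in the gas phase of the exo meta path lies 1.5 kcal/mol above that of the endo meta path. For that pair, the endo meta path is favoured over the exo meta path, of the paths computed. Across the two pairings, the barrier in electronic energy above the separated molecules at ωB97M-V/def2-TZVP//B3LYP-D3(BJ)/def2-SVP in the gas phase of the endo meta path lies 5.9 kcal/mol below that of the endo para path. Set beside the remaining path, the barrier in electronic energy above the separated molecules at ωB97M-V/def2-TZVP//B3LYP-D3(BJ)/def2-SVP in the gas phase of the endo meta path lies 7.3 kcal/mol below that of the exo para path.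

What do the transition states look like once we compare the two new bonds on each path? In the meta pairing, at the transition state of the endo meta path, C2-O6 is less advanced than C9-C8, and at the transition state of the exo meta path, C2-O6 is less advanced than C9-C8. In the para pairing, at the transition state of the exo para path, C9-O6 is less advanced than C2-C8, and C2-C8 is further along than C9-O6 at the transition state of the endo para path.

And where along its path does each transition state stand? The transition state is central in all four paths.

One question remains, on the two ends of each path: how do the products stand against the separate starting molecules? In rising order of the reaction energy in electronic energy between the separate, relaxed molecules of the two sides at ωB97M-V/def2-TZVP//B3LYP-D3(BJ)/def2-SVP in the gas phase: the exo meta path, -6.7 kcal/mol, and the endo meta path, -6.4 kcal/mol, and the endo para path, -6.3 kcal/mol, and the exo para path, -6.3 kcal/mol, about the same.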